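`Fc1c(F)c(F)c([C@H:6]2[CH2:7][C:2](c3ccccc3)=[N:9]2)c(F)c1F>>Fc1c(F)c(F)c(/[CH:6]=[N:9]/[C:2](c2ccccc2)=[CH2:7])c(F)c1F`

`FC(F)(F)O[C@H:6]1[CH2:7][C:2](c2ccccc2)=[N:9]1>>FC(F)(F)O/[CH:6]=[N:9]/[C:2](c1ccccc1)=[CH2:7]`

The two reactions shown share their class: either one, taken from left to right as drawn, is a four-electron ring opening of a 1-azetine.

The pentafluorophenyl member and the trifluoromethoxy member differ in one group, the one on C6. In the pentafluorophenyl member, that group is a benzene ring carrying five fluorine atoms and attached to C6 through a ring carbon. In the trifluoromethoxy member, it is an oxygen atom attached to C6 and bearing a carbon with three fluorine atoms.

The left-hand side of each reaction holds one molecule, built on a four-membered ring with one nitrogen atom in it. The ring atoms are C6, C7, C2 and N9, and C6 carries a hydrogen atom and the varied group. The right-hand side of each reaction holds one open-chain molecule, in which the same four atoms are linked in the sequence C6, N9, C2, C7.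

The one bond that is gone is C7-C6, and with it the ring is lost. No bond appears between atoms that are unbonded on the left-hand side. N9-C6 rises to a double bond, and C7-C2 rises to a double bond. C2-N9 drops to a single bond.

The varied group stands directly on C6 on both sides, and C6 is an atom whose bonds change. On the left-hand side, C6 is a ring atom joined to C7 and N9. On the right-hand side, C6 is a chain end joined to N9 alone among the four atoms.

Reaction energies are ranked with their signs, the more negative being the lower, and not ranked at 1.0 kcal/mol or less apart; what is compared throughout is the electronic reaction energy in the gas phase; one definition serves both members: right-hand side less left-hand side, taken between the reactant and the product, each at its lowest located minimum; at neither level is a structure relaxed again: reactants and products stand as optimised at B3LYP-D3(BJ)/def2-SVP.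

Taken at B3LYP/def2-SVP, the reaction energy is -4.7 kcal/mol in the pentafluorophenyl member's case and -5.7 kcal/mol in the trifluoromethoxy member's: too close to call, the difference being 1.0 kcal/mol.

At B3LYP-D3(BJ)/def2-SVP the reaction energy of the pentafluorophenyl member is -4.7 kcal/mol and that of the trifluoromethoxy member -6.8 kcal/mol; the difference comes to 2.1 kcal/mol, and the lower value belongs to the trifluoromethoxy member.

The difference, the trifluoromethoxy member's reaction energy less the pentafluorophenyl member's, is itself a reaction energy: that of a formal exchange, the trifluoromethoxy member's reaction run forwards and the pentafluorophenyl member's run backwards.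

Between B3LYP/def2-SVP and B3LYP-D3(BJ)/def2-SVP the shifts in reaction energy are 0.0 kcal/mol for the pentafluorophenyl member, -1.1 kcal/mol for the trifluoromethoxy member; with its sign, the difference is -1.0 kcal/mol before and -2.1 kcal/mol after the change, 1.1 kcal/mol apart.

The count for this class covers 399 pairs built from 336 reactions: signs aside, the median is 1.0 kcal/mol for a reaction energy's shift and 0.3 kcal/mol for a difference's change, and 0.7 kcal/mol bounds the change in eight pairs out of ten; a lower member can be named at B3LYP/def2-SVP in 312 pairs: at B3LYP-D3(BJ)/def2-SVP the same member is lower in 297, the other in 1, and the call is too close in 14; this pair was itself counted.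

If a further pair from the class is to be judged, no correction is applied: the difference at B3LYP/def2-SVP is taken over at B3LYP-D3(BJ)/def2-SVP, and eight times out of ten that misses by 0.7 kcal/mol or less; in 297 of the 312 ranked pairs the lower member stays the same; for a single reaction energy the median shift is 1.0 kcal/mol, two times the difference's 0.3 kcal/mol or more; agreement between the two settings is counted; the accuracy of either level is a separate matter.

Held against that rule, this pair's difference changes by 1.1 kcal/mol, outside the rule's 0.7 kcal/mol; the call is too close at B3LYP/def2-SVP; at B3LYP-D3(BJ)/def2-SVP the lower reaction energy belongs to the trifluoromethoxy member.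

How often such an estimate holds was counted on some computed cases of the class; for further cases it may hold less often.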